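`C=C[O-:5].C/[CH:9]=[CH:3]/[CH:4]=[O:1]`

Let's start with what stands on the board. On the left we have a vinyl group whose oxygen, O5, carries the negative charge. On the right, C9 bears a methyl group and is double-bonded to C3, and C3 is joined to C4, which carries the carbonyl oxygen O1. Drawn in full, the step is `C=C[O-:5].C/[CH:9]=[CH:3]/[CH:4]=[O:1]>>C=C[O:5][C@H:9](C)/[CH:3]=[CH:4]/[O-:1]`. We can read the changes straight off this drawing. O5-C9 is the new bond. C9-C3 drops to a single bond, C3-C4 rises to a double bond, and C4-O1 drops to a single bond. The formal negative charge starts on O5 and ends on O1, and the vinyl group stays on O5 in the product.

The step drawn here, read from left to right, is a conjugate addition to an unsaturated carbonyl compound.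

How high should the climb be? From the structures alone, the forecaster reasoned that the methyl group on C9 would make that carbon a little less electrophilic. It reasoned that O5 would give up its own delocalization on bonding. It expected the product anion to repay that loss only in part. A polar continuum should spread the charge well for both anions. The forecaster judged that a charged nucleophile and an activated acceptor would keep the barrier accessible, while the lost delocalization at the transition state should add to it. For the overall energy, it reasoned that the new carbon-oxygen sigma bond would outweigh the shifted pi bond and the lost delocalization. The forecaster concluded that the step should run gently downhill, with the charge ending on a well-stabilized aldehyde enolate.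

Now we need a number, and first a convention: the level is ωB97M-V/def2-TZVP//B3LYP-D3(BJ)/ma-def2-SVP (with p functions on hydrogen) in a conductor-like polarizable continuum model of dimethyl sulfoxide and the energies are given in electronic energy, unless something else is named; a barrier is counted from the separated molecules; the geometries were optimised in that medium too. The saddle point stands at a barrier of 3.0 kcal/mol in electronic energy above the separated molecules at ωB97M-V/def2-TZVP//B3LYP-D3(BJ)/ma-def2-SVP (with p functions on hydrogen) in a conductor-like polarizable continuum model of dimethyl sulfoxide. The blind forecast of 13.0 kcal/mol for the barrier in electronic energy above the separated molecules at ωB97M-V/def2-TZVP//B3LYP-D3(BJ)/ma-def2-SVP (with p functions on hydrogen) in a conductor-like polarizable continuum model of dimethyl sulfoxide came out 10.0 kcal/mol too high.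

Let's walk through the kinds of energy, keeping the separated molecules as our zero. With zero-point energy included, we have a barrier of 4.6 kcal/mol in electronic energy with zero-point energy above the separated molecules at ωB97M-V/def2-TZVP//B3LYP-D3(BJ)/ma-def2-SVP (with p functions on hydrogen) in a conductor-like polarizable continuum model of dimethyl sulfoxide. Enthalpy comes next, with a barrier of 4.0 kcal/mol in enthalpy above the separated molecules at ωB97M-V/def2-TZVP//B3LYP-D3(BJ)/ma-def2-SVP (with p functions on hydrogen) in a conductor-like polarizable continuum model of dimethyl sulfoxide. The harmonic treatment then brings us to a barrier of 15.9 kcal/mol in free energy (harmonic, 1 atm) above the separated molecules at ωB97M-V/def2-TZVP//B3LYP-D3(BJ)/ma-def2-SVP (with p functions on hydrogen) in a conductor-like polarizable continuum model of dimethyl sulfoxide.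

The treatment of low modes after Grimme gives each vibration an entropy between that of a harmonic oscillator and that of a free rotor, the softer the vibration the closer to the rotor, while zero-point energy and enthalpy stay harmonic. With that treatment we write down a barrier of 16.4 kcal/mol in free energy (low modes after Grimme, 1 atm) above the separated molecules at ωB97M-V/def2-TZVP//B3LYP-D3(BJ)/ma-def2-SVP (with p functions on hydrogen) in a conductor-like polarizable continuum model of dimethyl sulfoxide.

The standard state is the remaining choice, and here the harmonic treatment has a barrier of 14.0 kcal/mol in free energy (harmonic, 1 M) above the separated molecules at ωB97M-V/def2-TZVP//B3LYP-D3(BJ)/ma-def2-SVP (with p functions on hydrogen) in a conductor-like polarizable continuum model of dimethyl sulfoxide. The low-mode treatment in the same standard state has a barrier of 14.5 kcal/mol in free energy (low modes after Grimme, 1 M) above the separated molecules at ωB97M-V/def2-TZVP//B3LYP-D3(BJ)/ma-def2-SVP (with p functions on hydrogen) in a conductor-like polarizable continuum model of dimethyl sulfoxide.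

Now let's move the zero. The two partners meet in a complex at the reactant end of the path, and that minimum is a starting point of its own. Counted from there, the calculation has a barrier of 5.1 kcal/mol in electronic energy above the complex of the two partners at ωB97M-V/def2-TZVP//B3LYP-D3(BJ)/ma-def2-SVP (with p functions on hydrogen) in a conductor-like polarizable continuum model of dimethyl sulfoxide. On that same zero, the free energy comes to a barrier of 10.2 kcal/mol in free energy (harmonic, 1 M) above the complex of the two partners at ωB97M-V/def2-TZVP//B3LYP-D3(BJ)/ma-def2-SVP (with p functions on hydrogen) in a conductor-like polarizable continuum model of dimethyl sulfoxide.

One more comparison of the two zeros remains. Counted from the complex of the two partners the barrier in electronic energy at B3LYP-D3(BJ)/ma-def2-SVP (with p functions on hydrogen) in a conductor-like polarizable continuum model of dimethyl sulfoxide is 1.8 kcal/mol higher than counted from the separated molecules. Keep basis-set superposition in mind: with a double-zeta basis, partners that sit close use each other's basis functions, so the complex and the saddle point both come out a few kcal/mol too low relative to the separated molecules.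

Where does the step lead? We find a -4.6 kcal/mol reaction energy in electronic energy between the separate, relaxed molecules of the two sides at ωB97M-V/def2-TZVP//B3LYP-D3(BJ)/ma-def2-SVP (with p functions on hydrogen) in a conductor-like polarizable continuum model of dimethyl sulfoxide. The blind forecast of -6.0 kcal/mol for the reaction energy in electronic energy between the separate, relaxed molecules of the two sides at ωB97M-V/def2-TZVP//B3LYP-D3(BJ)/ma-def2-SVP (with p functions on hydrogen) in a conductor-like polarizable continuum model of dimethyl sulfoxide came out 1.4 kcal/mol too low, which counts as a hit. The path shows a -2.5 kcal/mol reaction energy in electronic energy between the minima at the two ends of the path at ωB97M-V/def2-TZVP//B3LYP-D3(BJ)/ma-def2-SVP (with p functions on hydrogen) in a conductor-like polarizable continuum model of dimethyl sulfoxide. The calculation gives a 0.1 kcal/mol reaction energy in electronic energy between the minima at the two ends of the path at B3LYP-D3(BJ)/ma-def2-SVP (with p functions on hydrogen) in a conductor-like polarizable continuum model of dimethyl sulfoxide.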